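`C[C@:6]1(C2CC2)[CH:5]=[CH:8][CH2:1][S:2]1(=O)=O`

I start with the ring as drawn. C6 carries a methyl group and a cyclopropyl group. C5 stands next to C6 and shares the ring double bond with C8. C1 is a plain methylene next to C8. S2 closes the ring between C1 and C6 and carries two oxygens. Here is the step: `C[C@:6]1(C2CC2)[CH:5]=[CH:8][CH2:1][S:2]1(=O)=O>>C/[C:6](C1CC1)=[CH:5]/[CH:8]=[CH2:1].O=[S:2]=O`.

The step drawn here, read from left to right, is a cheletropic loss of sulfur dioxide from a 3-sulfolene to a diene.

I write down what must change before I touch any energy. C6-S2 breaks. C1-S2 breaks. S2 leaves with its two oxygens and nothing else attached. C6-C5 rises to a double bond, C8-C1 rises to a double bond, and C5-C8 drops to a single bond. The open chain keeps the methyl and cyclopropyl groups on C6, and C1 ends as a terminal methylene.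

Now the expectation from the structures alone. The forecaster reasoned that the C6-S2 bond should be the weaker of the two. It expected substitution at C6 to bring the barrier below that of the unsubstituted ring. The forecaster argued that the two lost carbon-sulfur bonds would be repaid by the conjugated diene and the relaxed sulfur dioxide. It expected the step to run downhill in electronic energy.

I need numbers now. What follows is electronic energy at ωB97M-V/def2-TZVP on geometries from B3LYP-D3(BJ)/def2-SVP in the gas phase wherever nothing else is named, with each barrier counted from the reactant at its lowest located minimum.

How high is the saddle point? The calculation arrives at a barrier in electronic energy above the reactant at its lowest located minimum at ωB97M-V/def2-TZVP//B3LYP-D3(BJ)/def2-SVP in the gas phase that comes to 34.1 kcal/mol. The blind forecast of 31.0 kcal/mol for the barrier in electronic energy above the reactant at its lowest located minimum at ωB97M-V/def2-TZVP//B3LYP-D3(BJ)/def2-SVP in the gas phase came out 3.1 kcal/mol too low.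

I keep the geometries fixed and change only the method. On the geometries optimised at B3LYP-D3(BJ)/def2-SVP, the saddle point's and those of the minima on both sides, the barrier in electronic energy above the reactant at its lowest located minimum in the gas phase comes to 20.5 kcal/mol at B3LYP-D3(BJ)/def2-SVP, 22.6 kcal/mol at B3LYP-D3(BJ)/6-31G(d), 28.1 kcal/mol at PBE0-D3(BJ)/def2-SVP, 33.5 kcal/mol at ωB97X-D/def2-TZVP and 34.1 kcal/mol at ωB97M-V/def2-TZVP.

I take the differences one at a time. Set against B3LYP-D3(BJ)/def2-SVP, B3LYP-D3(BJ)/6-31G(d)//B3LYP-D3(BJ)/def2-SVP raises the barrier, counted from the reactant at its lowest located minimum, by 2.1 kcal/mol, both in electronic energy in the gas phase. Next, set against B3LYP-D3(BJ)/def2-SVP, PBE0-D3(BJ)/def2-SVP//B3LYP-D3(BJ)/def2-SVP raises the barrier, counted from the reactant at its lowest located minimum, by 7.6 kcal/mol, both in electronic energy in the gas phase. And then, set against B3LYP-D3(BJ)/def2-SVP, ωB97X-D/def2-TZVP//B3LYP-D3(BJ)/def2-SVP raises the barrier, counted from the reactant at its lowest located minimum, by 13.0 kcal/mol, both in electronic energy in the gas phase.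

One more change remains for the barrier. Going from the gas phase to a conductor-like polarizable continuum model of acetonitrile at B3LYP-D3(BJ)/def2-SVP, in electronic energy, raises the barrier, counted from the reactant at its lowest located minimum, by 1.5 kcal/mol, and going from the gas phase to the SMD (solvation model based on density) continuum model of acetonitrile at B3LYP-D3(BJ)/def2-SVP, in electronic energy, raises the barrier, counted from the reactant at its lowest located minimum, by 1.4 kcal/mol. A second pair comes next. Going from the gas phase to a conductor-like polarizable continuum model of toluene at B3LYP-D3(BJ)/def2-SVP, in electronic energy, moves the barrier, counted from the reactant at its lowest located minimum, by 0.8 kcal/mol, which counts as about the same, and going from the gas phase to the SMD (solvation model based on density) continuum model of toluene at B3LYP-D3(BJ)/def2-SVP, in electronic energy, moves the barrier, counted from the reactant at its lowest located minimum, by 0.5 kcal/mol, which counts as about the same.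

Where does the step lead? I take the ends of the path before anything else. The calculation ends at a reaction energy of 13.7 kcal/mol in electronic energy between the minima at the two ends of the path at ωB97M-V/def2-TZVP//B3LYP-D3(BJ)/def2-SVP in the gas phase. Beside it stands a reaction energy of 1.3 kcal/mol in electronic energy between the minima at the two ends of the path at B3LYP-D3(BJ)/def2-SVP in the gas phase. I let the diene and the sulfur dioxide go their own ways. Next comes a reaction energy of 17.9 kcal/mol in electronic energy between the separate, relaxed molecules of the two sides at ωB97M-V/def2-TZVP//B3LYP-D3(BJ)/def2-SVP in the gas phase. The blind forecast of -8.0 kcal/mol for the reaction energy in electronic energy between the separate, relaxed molecules of the two sides at ωB97M-V/def2-TZVP//B3LYP-D3(BJ)/def2-SVP in the gas phase came out 25.9 kcal/mol too low.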